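Student: What do the two molecules in `O=S(=O)(c1ccccc1)[CH:8]=[N+:2]=[N-:7].C[C:5]#[CH:1]>>C[C:5]1=[CH:1][N:7]=[N:2][C@@H:8]1S(=O)(=O)c1ccccc1` become, and which atoms are the ones to watch?

Tutor: Take the groups at the reacting atoms. C8, the carbon of the diazo unit in `[N-:7]=[N+:2]=[CH:8]S(=O)(=O)c1ccccc1`, carries one hydrogen and a sulfonyl group, whose sulfur bears two oxygens and a phenyl ring. C8 is doubly bonded to N2, which has a formal positive charge, and N2 is doubly bonded to N7, which has a formal negative charge and stands at the end of the chain. In the partner `[CH:1]#[C:5]C`, which is propyne, C5 and C1 are joined by the triple bond; C5 carries the methyl group and C1 carries one hydrogen.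

As drawn, from left to right, this step is a 1,3-dipolar cycloaddition of a diazo compound to an alkyne.

The product `C[C:5]1=[CH:1][N:7]=[N:2][C@@H:8]1S(=O)(=O)c1ccccc1` is one neutral molecule with a ring of five atoms, running C8, N2, N7, C1, C5 and back to C8. Two bonds are new on the product side: C8-C5 links the diazo carbon to the methyl-bearing alkyne carbon, and N7-C1 links the end nitrogen to the hydrogen-bearing alkyne carbon. No bond between the labelled atoms is gone outright. C8-N2 drops to a single bond, and C5-C1 drops to a double bond. The ring's other double bond stands between N7 and N2, and the formal charges of the diazo unit are gone. C8 now has four single bonds, to hydrogen, sulfur, N2 and C5, and is drawn with a defined configuration.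

All energies are electronic energies in the gas phase; the geometries come from B3LYP-D3(BJ)/def2-SVP and stay the same at both levels; each reaction energy is taken between the separate, relaxed molecules of the two sides. From B3LYP-D3(BJ)/def2-SVP to B3LYP-D3(BJ)/def2-TZVP this step's reaction energy goes from -57.3 kcal/mol to -49.2 kcal/mol, a shift of +8.1 kcal/mol. Among the 479 steps counted for this class, the median shift is +5.4 kcal/mol and eight of ten fall between +4.5 kcal/mol and +7.5 kcal/mol; among those counted, this step lies over that span. As to a further step of the class, its reaction energy at B3LYP-D3(BJ)/def2-SVP plus 5.4 kcal/mol stands for the one at B3LYP-D3(BJ)/def2-TZVP, give or take 2.1 kcal/mol, that span's farthest reach from its median; the margin is on the shift between the two levels alone, not on how accurate either level is. Worked on this step, -57.3 kcal/mol plus 5.4 kcal/mol makes -51.9 kcal/mol; at B3LYP-D3(BJ)/def2-TZVP the calculation gives -49.2 kcal/mol, 2.7 kcal/mol away, outside the margin.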